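`[BH3-:1][NH3+:6].C[C:5](C)=[N:7]c1c(F)c(F)c(F)c(F)c1F>>[BH2:1][NH2:6].C[CH:5](C)[NH:7]c1c(F)c(F)c(F)c(F)c1F`

`[BH3-:1][NH3+:6].C[C:5](C)=[N:7]c1cc(F)cc(F)c1>>[BH2:1][NH2:6].C[CH:5](C)[NH:7]c1cc(F)cc(F)c1`

Read from left to right, both reactions drawn here are of one class: each is a transfer of two hydrogens from an amine borane to an imine.

The one change between the two structures is the ring on N7. In the pentafluorophenyl member all five open ring positions carry fluorine; in the 3,5-difluorophenyl member two of them carry fluorine and the other three carry hydrogen. This ring is bonded directly to N7 through a ring carbon, so the changed group stands on an atom that gains a bond, and it is one atom away from C5.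

Everything else in the drawing is common to both members. The amine borane is ammonia borane: B1 is joined to N6, each with three hydrogens, and it is drawn with a formal minus charge on boron and a formal plus charge on nitrogen. H1 is one of the hydrogens on B1, and H6 is one of those on N6. The imine has two methyl groups on C5, and C5 is double-bonded to N7.

Two bonds form, H1-C5 and H6-N7, and two break, B1-H1 and H6-N6. C5-N7 drops to a single bond. The ring's own bonds stay as drawn.

The products are aminoborane, drawn uncharged with two hydrogens on B1 and two on N6, and a secondary amine. In that amine, N7 holds the former H6, the ring and an isopropyl group, whose central carbon is C5 bearing the former H1.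

Both kinds of energy rest on the geometries computed at B3LYP-D3(BJ)/def2-SVP, and the harmonic frequencies are computed there too; two barriers that lie 1.0 kcal/mol or less apart count as too close to call; the zero of both barriers is the separated molecules; the level B3LYP-D3(BJ)/def2-SVP and the gas phase apply to every barrier here; a free energy here means 298.15 K and an ideal gas at 1 atm for every molecule; from two separated molecules a barrier in free energy also counts the free motion that is lost when the two move as one at the saddle point, which the electronic energy leaves out.

The pentafluorophenyl member's barrier stands at 2.4 kcal/mol and the 3,5-difluorophenyl member's at 5.4 kcal/mol in electronic energy; between the two lies a gap of 3.0 kcal/mol, the pentafluorophenyl member being the lower.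

The barriers in free energy are 13.9 kcal/mol for the pentafluorophenyl member and 17.1 kcal/mol for the 3,5-difluorophenyl member; the pentafluorophenyl member's is the lower by 3.2 kcal/mol.

From electronic energy to free energy the pentafluorophenyl member's barrier moves by +11.5 kcal/mol and the 3,5-difluorophenyl member's by +11.7 kcal/mol; with its sign, as the 3,5-difluorophenyl member's barrier less the pentafluorophenyl member's, the gap reads +3.0 kcal/mol and then +3.2 kcal/mol: a move of 0.2 kcal/mol.

Among 78 counted pairs that 80 reactions of the class form, a gap moves by 0.6 kcal/mol in the median where a barrier moves by 10.5 kcal/mol (sizes alone), and by 1.1 kcal/mol or less in eight pairs of ten; among the 46 pairs with a called gap in electronic energy the order is the same in free energy for 34, the other way round for none and too close to call for 12; the count takes in this pair too.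

Where a further pair of the class comes in, take the gap in electronic energy as the estimate of the gap in free energy, usually to within 1.1 kcal/mol; the barriers themselves move at least twice as far: 10.5 kcal/mol in the median against 0.6 kcal/mol; these numbers leave aside how near the harmonic treatment comes to the truth.

This pair's own move of the gap, 0.2 kcal/mol, lies within the 1.1 kcal/mol that covers eight cases of ten; the pair's order holds: the pentafluorophenyl member has the lower barrier in electronic energy and in free energy.

How often such an estimate holds was counted on some computed cases of the class; for further cases it may hold less often.

The electronic barriers are better taken from ωB97M-V/def2-TZVP, which on the same geometries gives 11.2 kcal/mol for the pentafluorophenyl member and 12.7 kcal/mol for the 3,5-difluorophenyl member.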